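Start from the groups in the labelled drawing, `C[Si](C)(C)C[CH2:1][C:2][O:6]C>>C[Si](C)(C)C/[CH:1]=[CH:2]\[O:6]C`. On the left, C2 carries the methoxy group through O6 and is otherwise bonded to C1 alone, while C1 carries H1, a second hydrogen and a methylene group bonded to a trimethylsilyl group.

The step drawn here, read from left to right, is a 1,2-shift of hydrogen in a singlet carbene.

The reactant `C[O:6][C:2][CH2:1]C[Si](C)(C)C` is a neutral open chain with a two-coordinate carbon at C2. That carbon bears no hydrogen as drawn. C1 is a saturated carbon with four single bonds, one of them to C2. Silicon stands two bonds from C1 and three from C2, and it bears three methyl groups. O6 bears one methyl group besides C2. Neither structure has a ring, and neither has a formal charge on any atom. Both sides hold the same atoms, so the step is an isomerisation: one hydrogen changes carbon, and nothing is lost or gained.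

The hydrogen in question is H1. In this one step, H1-C1 breaks, H1-C2 forms and C1-C2 rises to a double bond. The methylene group, the trimethylsilyl group and the methyl on O6 lie outside these bond changes.

The product `C[O:6]/[CH:2]=[CH:1]\C[Si](C)(C)C` is an open-chain enol ether, and its new features are the C1-C2 double bond and the H1-C2 bond. C2 now bears the former H1 and the methoxy group, and C1 bears one hydrogen and the silylmethyl group. The double bond is drawn with the methoxy group and the silylmethyl group cis.

Both barriers are electronic energies in the gas phase, counted from the reactant at its lowest located minimum, on geometries from B3LYP-D3(BJ)/def2-SVP. Between B3LYP-D3(BJ)/def2-SVP and ωB97M-V/def2-TZVP this step's barrier moves by +0.7 kcal/mol: from 18.4 kcal/mol to 19.1 kcal/mol. The class's own record, 117 steps computed alike: a median move of +0.8 kcal/mol, eight of ten from -0.7 kcal/mol to +2.2 kcal/mol: this step lies inside that span. What to allow for on a next step of this class computed alike: 1.5 kcal/mol around the barrier at B3LYP-D3(BJ)/def2-SVP with the class's median added, as in eight of ten or more of these steps. For this step too the sum came within the allowance: 19.2 kcal/mol, 0.1 kcal/mol from its barrier at ωB97M-V/def2-TZVP; taken as it is, the barrier at B3LYP-D3(BJ)/def2-SVP misses that at ωB97M-V/def2-TZVP by 0.7 kcal/mol; this step is one of the 117 steps counted.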